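The task is to follow the step `CCC/[C:6]([CH2:7]CC)=[O+:9]/[O-:2]>>CCC/[C:6](=[CH:7]\CC)[O:9][OH:2]` from its reactant end to its product end, to place the transition state on the way and to state the height of the barrier.

Start with the groups on and next to the reacting atoms in the reactant `CCC[C:6]([CH2:7]CC)=[O+:9][O-:2]`. C6 has three neighbours: a propyl group, C7 and O9, and it is doubly bonded to O9. C6 carries no hydrogen of its own. O9 bears a formal positive charge and is joined to O2, the end oxygen, which bears a formal negative charge and has O9 as its one neighbour. C7 is a methylene carbon attached to C6; it carries an ethyl group, another hydrogen and H7, the hydrogen that moves. The chain between the two ends of the shift runs C7, C6, O9, O2.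

The product `CC/[CH:7]=[C:6](\CCC)[O:9][OH:2]` shows no formal charges. C6 keeps its propyl group and C7 keeps its ethyl group, and C7 now holds one hydrogen. O9 links C6 to O2, and O2 has two neighbours, O9 and the former H7.

Reading the two drawings side by side, H7-C7 breaks and H7-O2 forms in the same step. C7-C6 rises to a double bond, and C6-O9 drops to a single bond.

The step drawn here, read from left to right, is a 1,4-shift of a hydrogen from the syn alkyl group of a carbonyl oxide to its end oxygen.

Now for the path itself. What follows is electronic energy at B3LYP-D3(BJ)/def2-SVP in the gas phase wherever nothing else is named, with each barrier counted from the minimum at the reactant end of the path. By bond order is meant the Wiberg bond order in the IAO basis, by charge the IAO charge. Along the path the bonds change in one stage.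

The atoms to watch are H7 and its two partners, C7 and O2. In the calculation, at 4% of the stretch of the path in which the bonds change the electronic energy at B3LYP-D3(BJ)/def2-SVP in the gas phase is 4.9 kcal/mol above the minimum at the reactant end of the path, with H7-O2 at 1.87 Å (bond order 0.07), H7-C7 at 1.12 Å (0.84).

Where does the transition state lie? The transition state comes at 34% of the stretch of the path in which the bonds change.

How far have the bond changes come at that point? Judged by how far the bond changes have come at the transition state, 43% on average (under 40% early, over 60% late), the transition state is central; the per cent of the stretch says where it lies on the way, which is another measure.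

How high is the barrier? The climb comes out as a barrier of 15.1 kcal/mol in electronic energy above the minimum at the reactant end of the path at B3LYP-D3(BJ)/def2-SVP in the gas phase, with a barrier of 15.3 kcal/mol in electronic energy above the minimum at the reactant end of the path at ωB97M-V/def2-TZVP//B3LYP-D3(BJ)/def2-SVP in the gas phase beside it.

For the bonds at the saddle point, look again at H7 between C7 and O2. On the computed path, at 34% of the stretch of the path in which the bonds change the electronic energy at B3LYP-D3(BJ)/def2-SVP in the gas phase is 15.1 kcal/mol above the minimum at the reactant end of the path, with H7-O2 at 1.36 Å (bond order 0.37), H7-C7 at 1.35 Å (0.50).

The point at 34% of that stretch is not the path's end: its energy stands 30.9 kcal/mol above the minimum at the product end of the path.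

The calculation gives a reaction energy of -15.8 kcal/mol in electronic energy between the minima at the two ends of the path at B3LYP-D3(BJ)/def2-SVP in the gas phase.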